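The groups come first, so here is the step as drawn: `C/[N:9]=[CH:8]/[CH-:2][N+:1]#[C:7]c1ccc(C#N)cc1>>C[n:9]1[cH:8][cH:2][n:1][c:7]1-c1ccc(C#N)cc1`. On the left, N9 carries a methyl group and is double-bonded to C8. C8 is joined to C2, and each of these two carbons bears one hydrogen. C2 has the formal negative charge, N1 has the formal positive charge, and N1 is triple-bonded to C7. C7 carries a phenyl ring with a cyano group at its para position. The two ends of this open chain are N9 and C7, so joining them closes the five-membered ring of the product. The one bond drawn as new is C7-N9, while C2-C8, C8-N9 and C7-N1 end up as ring bonds.

The step drawn here, read from left to right, is a ring closure of a C-imidoyl nitrile ylide to an imidazole.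

The saddle point and the minima on both sides were optimised at B3LYP-D3(BJ)/def2-SVP, and every other level is a single point on those geometries. How high is the barrier to closing this ring, and how far does that number differ from level to level? How much energy does the closure release?

Unless something else is named, barriers are counted from the reactant at its lowest located minimum and given in electronic energy, in the gas phase, at B3LYP-D3(BJ)/def2-SVP. At the geometry's own level, the step has a 1.2 kcal/mol barrier above the reactant at its lowest located minimum, in electronic energy at B3LYP-D3(BJ)/def2-SVP in the gas phase. Take away the dispersion term and the calculation has a 2.4 kcal/mol barrier above the reactant at its lowest located minimum, in electronic energy at B3LYP/def2-SVP//B3LYP-D3(BJ)/def2-SVP in the gas phase. Put that term back and change the basis set, and the step has a 1.4 kcal/mol barrier above the reactant at its lowest located minimum, in electronic energy at B3LYP-D3(BJ)/def2-TZVP//B3LYP-D3(BJ)/def2-SVP in the gas phase. The next single point brings a 1.6 kcal/mol barrier above the reactant at its lowest located minimum, in electronic energy at M06-2X/6-311+G(d,p)//B3LYP-D3(BJ)/def2-SVP in the gas phase. Its partner on another basis set brings a 2.0 kcal/mol barrier above the reactant at its lowest located minimum, in electronic energy at M06-2X/def2-TZVP//B3LYP-D3(BJ)/def2-SVP in the gas phase. The final single point brings a 1.3 kcal/mol barrier above the reactant at its lowest located minimum, in electronic energy at ωB97X-D/def2-TZVP//B3LYP-D3(BJ)/def2-SVP in the gas phase.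

Now the energy of the whole step, taken in the same order of levels. The geometry's own level has a -58.7 kcal/mol reaction energy between the reactant and the product, each at its lowest located minimum, in electronic energy at B3LYP-D3(BJ)/def2-SVP in the gas phase. Take away the dispersion term and the figure is a -55.8 kcal/mol reaction energy between the reactant and the product, each at its lowest located minimum, in electronic energy at B3LYP/def2-SVP//B3LYP-D3(BJ)/def2-SVP in the gas phase. The change of basis set gives a -56.0 kcal/mol reaction energy between the reactant and the product, each at its lowest located minimum, in electronic energy at B3LYP-D3(BJ)/def2-TZVP//B3LYP-D3(BJ)/def2-SVP in the gas phase. The next single point gives a -65.6 kcal/mol reaction energy between the reactant and the product, each at its lowest located minimum, in electronic energy at M06-2X/6-311+G(d,p)//B3LYP-D3(BJ)/def2-SVP in the gas phase. Its partner gives a -64.4 kcal/mol reaction energy between the reactant and the product, each at its lowest located minimum, in electronic energy at M06-2X/def2-TZVP//B3LYP-D3(BJ)/def2-SVP in the gas phase. The final single point gives a -65.9 kcal/mol reaction energy between the reactant and the product, each at its lowest located minimum, in electronic energy at ωB97X-D/def2-TZVP//B3LYP-D3(BJ)/def2-SVP in the gas phase.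

What remains is the size of each shift in the barrier, and the dispersion term comes first. At B3LYP-D3(BJ)/def2-SVP, in electronic energy, the D3(BJ) dispersion term lowers the barrier, counted from the reactant at its lowest located minimum, by 1.2 kcal/mol. For the change of basis set, set against B3LYP-D3(BJ)/def2-SVP, B3LYP-D3(BJ)/def2-TZVP//B3LYP-D3(BJ)/def2-SVP moves the barrier, counted from the reactant at its lowest located minimum, by 0.2 kcal/mol: the two values count as about the same; both barriers are in electronic energy in the gas phase. For the next level in line, set against B3LYP-D3(BJ)/def2-SVP, M06-2X/6-311+G(d,p)//B3LYP-D3(BJ)/def2-SVP moves the barrier, counted from the reactant at its lowest located minimum, by 0.4 kcal/mol: the two values count as about the same; both barriers are in electronic energy in the gas phase. For its partner, set against B3LYP-D3(BJ)/def2-SVP, M06-2X/def2-TZVP//B3LYP-D3(BJ)/def2-SVP moves the barrier, counted from the reactant at its lowest located minimum, by 0.8 kcal/mol: the two values count as about the same; both barriers are in electronic energy in the gas phase. For the final level, set against B3LYP-D3(BJ)/def2-SVP, ωB97X-D/def2-TZVP//B3LYP-D3(BJ)/def2-SVP moves the barrier, counted from the reactant at its lowest located minimum, by 0.1 kcal/mol: the two values count as about the same; both barriers are in electronic energy in the gas phase.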